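`C/[N:5]=[CH:3]/[C:2](C(F)F)=[CH:9]\[O:1][SiH:6](C)C`

N5-Si6 has to be made and O1-Si6 has to be broken in this reaction: `C/[N:5]=[CH:3]/[C:2](C(F)F)=[CH:9]\[O:1][SiH:6](C)C>>C[N:5](/[CH:3]=[C:2](/C(F)F)[CH:9]=[O:1])[SiH:6](C)C`. As drawn, from left to right, this step is a 1,5-shift of a silyl group from oxygen to nitrogen. The reactant is an open chain with two double bonds joined by a single bond. At one end stands the imine, with its double bond between N5 and C3; N5 bears a methyl group and C3 bears one hydrogen. At the other end stands the silyl enol ether: C2 and C9 share a double bond, C9 bears one hydrogen and O1, and O1 bears the silicon. Si6 carries one hydrogen and two methyl groups. C2, in the middle of the chain, bears the difluoromethyl group and is tied to C3 by a single bond. The chain from O1 through C9, C2 and C3 to N5 links the oxygen that holds the silicon with the nitrogen that receives it. In the drawing, N5-C3 drops to a single bond, C3-C2 rises to a double bond, C2-C9 drops to a single bond and C9-O1 rises to a double bond. New in the product are an aldehyde at C9, with O1 as its carbonyl oxygen, and a nitrogen, N5, that now bears Si6 beside its methyl group and C3. In this class one molecule passes through the saddle point; its barriers here are measured from the reactant at its lowest located minimum, at B3LYP-D3(BJ)/def2-SVP, on that level's own geometries and harmonic frequencies, the gas ideal at 1 atm, 298.15 K. To reach a free energy of activation the electronic barrier is corrected for zero-point energy, for thermal enthalpy and, through minus the temperature times its change, for entropy. This step has an electronic barrier of 3.9 kcal/mol; in free energy it stands at 6.5 kcal/mol: a correction of +2.6 kcal/mol. 65 steps of the class are counted: their median correction is +2.3 kcal/mol, and four of five run from +1.5 kcal/mol to +3.5 kcal/mol; this step's correction lies inside that range. To estimate a further step of this class, add 2.3 kcal/mol to its electronic barrier and expect to be within 1.2 kcal/mol, as for at least four in five counted steps. Tried on this step: 3.9 kcal/mol and 2.3 kcal/mol add up to 6.2 kcal/mol; the calculation gives 6.5 kcal/mol: 0.3 kcal/mol off, inside the margin.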